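I look at what hangs on the ring in `COc1ccccc1[C:7]1=[C:9](C)[CH2:4][O:6][C:3](=O)[CH2:5]1>>COc1ccccc1[C:7]([C:9](C)=[CH2:4])=[CH2:5].O=[C:3]=[O:6]`. C7 carries an ortho-methoxyphenyl group. C9 carries a methyl group. C4 is a ring methylene bonded to O6. C5 is a ring methylene bonded to the carbonyl carbon C3. I count six atoms in the ring. Two bonds break: C5-C3 and C4-O6. C7-C9 drops to a single bond. C5-C7 rises to a double bond. C9-C4 rises to a double bond. O6-C3 rises to a double bond.

As drawn, from left to right, this step is a retro-hetero-Diels-Alder loss of carbon dioxide from a 3,6-dihydro-2-pyranone to a diene.

Now, how hard should this be? The forecaster reasoned that the methyl and aryl groups should ease the emerging diene. The forecaster reasoned that the lone pairs on O6 should pass readily into the emerging carbon dioxide. It thought these effects should make the climb easier than for a pure hydrocarbon skeleton. It judged that two sigma bonds breaking at once should still keep the barrier up.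

And the far end? The forecaster thought the new pi bond of carbon dioxide and the conjugation gained should roughly offset the two sigma bonds lost. It expected the ortho substituent to twist the diene and limit that conjugation. It expected a downhill step in electronic energy.

I need numbers now. What follows is electronic energy at ωB97M-V/def2-TZVP on geometries from B3LYP-D3(BJ)/def2-SVP in the gas phase wherever nothing else is named, with each barrier counted from the reactant at its lowest located minimum.

I begin with the bare climb, and the calculation gives a 44.4 kcal/mol barrier in electronic energy above the reactant at its lowest located minimum at ωB97M-V/def2-TZVP//B3LYP-D3(BJ)/def2-SVP in the gas phase. The blind forecast of 41.0 kcal/mol for the barrier in electronic energy above the reactant at its lowest located minimum at ωB97M-V/def2-TZVP//B3LYP-D3(BJ)/def2-SVP in the gas phase came out 3.4 kcal/mol too low.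

I commit to that and add corrections one at a time. With zero-point energy I write down a 42.2 kcal/mol barrier in electronic energy with zero-point energy above the reactant at its lowest located minimum at ωB97M-V/def2-TZVP//B3LYP-D3(BJ)/def2-SVP in the gas phase. Moving to enthalpy, I note a 42.2 kcal/mol barrier in enthalpy above the reactant at its lowest located minimum at ωB97M-V/def2-TZVP//B3LYP-D3(BJ)/def2-SVP in the gas phase.

The quantity that enters a rate is the gap between the saddle point and the reactant once thermal motion is counted. My first entry of this kind is a 42.6 kcal/mol barrier in free energy (harmonic, 1 atm) above the reactant at its lowest located minimum at ωB97M-V/def2-TZVP//B3LYP-D3(BJ)/def2-SVP in the gas phase. I change the standard state and have a 42.6 kcal/mol barrier in free energy (harmonic, 1 M) above the reactant at its lowest located minimum at ωB97M-V/def2-TZVP//B3LYP-D3(BJ)/def2-SVP in the gas phase. Then I turn to the low modes. Their treatment leaves a 42.4 kcal/mol barrier in free energy (low modes after Grimme, 1 atm) above the reactant at its lowest located minimum at ωB97M-V/def2-TZVP//B3LYP-D3(BJ)/def2-SVP in the gas phase. With the standard state changed once more, I settle on a 42.4 kcal/mol barrier in free energy (low modes after Grimme, 1 M) above the reactant at its lowest located minimum at ωB97M-V/def2-TZVP//B3LYP-D3(BJ)/def2-SVP in the gas phase.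

Where does the count start? The minimum at the reactant end of the path is a starting point of its own. From there I get a 43.7 kcal/mol barrier in electronic energy above the minimum at the reactant end of the path at ωB97M-V/def2-TZVP//B3LYP-D3(BJ)/def2-SVP in the gas phase.

Now I follow the step to where it leads. I start with a reaction energy of 1.1 kcal/mol in electronic energy between the minima at the two ends of the path at B3LYP-D3(BJ)/def2-SVP in the gas phase. I then take a reaction energy of 1.5 kcal/mol in electronic energy between the minima at the two ends of the path at ωB97M-V/def2-TZVP//B3LYP-D3(BJ)/def2-SVP in the gas phase. I finish with a reaction energy of 4.4 kcal/mol in electronic energy between the separate, relaxed molecules of the two sides at ωB97M-V/def2-TZVP//B3LYP-D3(BJ)/def2-SVP in the gas phase. The blind forecast of -7.0 kcal/mol for the reaction energy in electronic energy between the separate, relaxed molecules of the two sides at ωB97M-V/def2-TZVP//B3LYP-D3(BJ)/def2-SVP in the gas phase came out 11.4 kcal/mol too low.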